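In `Clc1ccccc1[N:8]=[N+:1]=[N-:4]` the aryl ring, with a chlorine on the carbon next to its point of attachment, stands on N8, N1 is the central nitrogen, and N4 is the bare end of the azide chain. In `CC(=O)O[CH:3]=[CH2:6]` the acetoxy group stands on C3, and C6 is an unsubstituted methylene end. The reaction as drawn is `Clc1ccccc1[N:8]=[N+:1]=[N-:4].CC(=O)O[CH:3]=[CH2:6]>>CC(=O)O[C@H:3]1[N:4]=[N:1][N:8](c2ccccc2Cl)[CH2:6]1`. The new bonds are N8-C6 and N4-C3, and they close a ring of five atoms: N8, N1, N4, C3 and C6.

The step drawn here, read from left to right, is a 1,3-dipolar cycloaddition of an azide to an alkene.

The forecaster reasoned that the acetoxy group would activate the alkene only slightly. It judged that the chlorine would neither help nor hurt much. It reasoned that the loss of translational and rotational freedom would be absent from an electronic energy. For the reaction energy, the forecaster reasoned that two new carbon-nitrogen bonds would be set against one carbon-carbon pi bond and one nitrogen-nitrogen pi bond. It thought that the azide chain would give up some stabilisation as well. The forecaster expected a moderately exothermic step. It expected the acetoxy and aryl groups to change this only weakly.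

The setting, unless another is named: electronic energy, ωB97M-V/def2-TZVP//B3LYP-D3(BJ)/def2-SVP, the gas phase, with a barrier measured from the separated molecules. The calculation finds a barrier of 20.6 kcal/mol at ωB97M-V/def2-TZVP//B3LYP-D3(BJ)/def2-SVP in the gas phase, in electronic energy, above the separated molecules. The blind forecast of 22.0 kcal/mol for the barrier in electronic energy above the separated molecules at ωB97M-V/def2-TZVP//B3LYP-D3(BJ)/def2-SVP in the gas phase lies 1.4 kcal/mol over the calculated value and counts as a hit.

The same saddle point can be quoted in other kinds of energy. Zero-point energy comes in first, and with it the climb stands at a barrier of 21.9 kcal/mol at ωB97M-V/def2-TZVP//B3LYP-D3(BJ)/def2-SVP in the gas phase, in electronic energy with zero-point energy, above the separated molecules. Enthalpy is the next kind, with a barrier of 21.1 kcal/mol at ωB97M-V/def2-TZVP//B3LYP-D3(BJ)/def2-SVP in the gas phase, in enthalpy, above the separated molecules. The harmonic free energy comes out as a barrier of 35.7 kcal/mol at ωB97M-V/def2-TZVP//B3LYP-D3(BJ)/def2-SVP in the gas phase, in free energy (harmonic, 1 atm), above the separated molecules.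

The treatment of low modes after Grimme gives each vibration an entropy between that of a harmonic oscillator and that of a free rotor, closer to the rotor the softer the vibration, and it leaves zero-point energy and enthalpy harmonic. With that treatment the saddle point has a barrier of 36.4 kcal/mol at ωB97M-V/def2-TZVP//B3LYP-D3(BJ)/def2-SVP in the gas phase, in free energy (low modes after Grimme, 1 atm), above the separated molecules. A change of standard state gives a barrier of 33.8 kcal/mol at ωB97M-V/def2-TZVP//B3LYP-D3(BJ)/def2-SVP in the gas phase, in free energy (harmonic, 1 M), above the separated molecules. The same change with low modes after Grimme gives a barrier of 34.5 kcal/mol at ωB97M-V/def2-TZVP//B3LYP-D3(BJ)/def2-SVP in the gas phase, in free energy (low modes after Grimme, 1 M), above the separated molecules.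

The step ends at the ring. The path has a -25.2 kcal/mol reaction energy at ωB97M-V/def2-TZVP//B3LYP-D3(BJ)/def2-SVP in the gas phase, in electronic energy, between the minima at the two ends of the path. It also has a -18.1 kcal/mol reaction energy at B3LYP-D3(BJ)/def2-SVP in the gas phase, in electronic energy, between the minima at the two ends of the path. The calculation places a -31.9 kcal/mol reaction energy at ωB97M-V/def2-TZVP//B3LYP-D3(BJ)/def2-SVP in the gas phase, in electronic energy, between the separate, relaxed molecules of the two sides. The blind forecast of -25.0 kcal/mol for the reaction energy in electronic energy between the separate, relaxed molecules of the two sides at ωB97M-V/def2-TZVP//B3LYP-D3(BJ)/def2-SVP in the gas phase lies 6.9 kcal/mol over the calculated value.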